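What is the barrier of this step in each of two calculations, and what should I allow for on a next step of the same class?

Let us start with what the drawing itself tells you: the groups on and next to the atoms that react. The step as drawn is `COC(=O)[C:4]#[N+:5][S-:9].COC[C:6]1=[CH:7]CCC1>>COC[C@@:6]12CCC[C@@H:7]1[S:9][N:5]=[C:4]2C(=O)OC`. The step drawn here, read from left to right, is a 1,3-dipolar cycloaddition of a nitrile sulfide to an alkene.

Take the nitrile sulfide `COC(=O)[C:4]#[N+:5][S-:9]`. Its chain runs from a methyl ester group through C4 to N5 and on to S9. C4 carries the ester's carbonyl carbon directly and is joined to N5 by a triple bond. N5 carries a formal positive charge, and S9, at the end of the chain, a formal negative charge.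

The alkene `COC[C:6]1=[CH:7]CCC1` is a cyclopentene. Its double bond joins C6 to C7, and both atoms belong to the ring. C6 has no hydrogen: besides its two ring neighbours it bears a methoxymethyl group. C7 bears one hydrogen and has a ring methylene as its other carbon neighbour.

Now the bonds. Two bonds form: C4-C6 joins the nitrile carbon to the alkene carbon with the methoxymethyl group, and S9-C7 joins the sulfur to the alkene carbon with the hydrogen. The C4-N5 triple bond drops to a double bond, and the C6-C7 double bond drops to a single bond.

The product `COC[C@@:6]12CCC[C@@H:7]1[S:9][N:5]=[C:4]2C(=O)OC` has a new five-membered ring, made of sulfur, nitrogen and three carbons and fused to the carbocycle along the former double bond. C6 is now a quaternary carbon, C7 bears sulfur and keeps its hydrogen, C4 keeps the ester group, and the formal charges are gone.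

Barriers from the complex of the two partners, in electronic energy, in the gas phase, on geometries optimised at B3LYP-D3(BJ)/def2-SVP. Counted from the separated molecules this step's barrier at B3LYP-D3(BJ)/def2-SVP is 0.5 kcal/mol: the two first bind to a complex 10.8 kcal/mol below them, and it is from that complex that the climb to the saddle point starts; so the barriers here count from it. The depth of the complex is no sharp number here: in a double-zeta basis close partners borrow each other's basis functions, and that lowers both the complex and the transition state by a few kcal/mol against the separated molecules. +1.0 kcal/mol: by so much this step's barrier moves from B3LYP-D3(BJ)/def2-SVP, 11.3 kcal/mol, to B3LYP-D3(BJ)/def2-TZVP, 12.3 kcal/mol. The class's own record, 667 steps computed alike: a median move of +0.7 kcal/mol, eight of ten from +0.1 kcal/mol to +1.1 kcal/mol: this step lies inside that span. Add the class's median to a barrier at B3LYP-D3(BJ)/def2-SVP: in eight of ten or more of these steps the sum lay within 0.6 kcal/mol of the barrier at B3LYP-D3(BJ)/def2-TZVP; on a next step of the class allow for as much. For this step the sum is 12.0 kcal/mol and the barrier at B3LYP-D3(BJ)/def2-TZVP 12.3 kcal/mol: 0.3 kcal/mol apart, within the allowance; without the median added the miss is 1.0 kcal/mol; this step is itself among the 667 steps counted.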